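What exactly changes in this step, and what sits around the atoms that react?

Start from the drawing: `CC(=O)O[C:7]1=[CH:11][C@H:2]2[CH2:5][CH2:10][C@@H:8]1[C:3](C#N)=[C:6]2C#N>>CC(=O)O[c:7]1[cH:11][cH:2][c:6](C#N)[c:3](C#N)[cH:8]1.[CH2:5]=[CH2:10]`.

The step drawn here, read from left to right, is a retro-Diels-Alder loss of an alkene from a bicyclooctadiene to an arene.

The reacting atoms are C2, C8, C5 and C10. C2 and C8 are the two bridgeheads of the left-hand molecule, and each carries one hydrogen. C5 and C10 are methylene carbons, joined to each other, and they form the saturated bridge between C2 and C8. Beside C8 stand C7, which carries the acetate ester through its oxygen, and C3, which carries a cyano group. Beside C2 stand C11, which carries a hydrogen, and C6, which carries the second cyano group. The other two bridges are unsaturated: C11-C7 and C3-C6 are each drawn as a double bond.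

The right-hand side holds two molecules. One is ethene, made of C5 and C10. The other is the arene, a benzene ring of six carbons.

Two bonds break: C2-C5 and C8-C10. No bond appears between atoms that stand apart in the left-hand molecule. C10-C5 rises to a double bond. C2-C11, C2-C6, C7-C8 and C8-C3, drawn single on the left, gain double-bond character as ring bonds of the arene. C11-C7 and C3-C6, drawn double on the left, become ring bonds of that arene.

Reaction energies are differences between the separate, relaxed molecules of the two sides; electronic energies in the gas phase are used throughout; both levels are run on one set of geometries, from B3LYP-D3(BJ)/def2-SVP.

From B3LYP/def2-SVP to B3LYP-D3(BJ)/def2-SVP this step's reaction energy goes from -3.2 kcal/mol to 4.8 kcal/mol, a shift of +8.0 kcal/mol; the two levels give the reaction energy opposite signs.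

For this class (149 counted steps), the shift has a median of +8.0 kcal/mol, eight of ten from +7.2 kcal/mol to +9.4 kcal/mol; this step, one of those counted, lies inside that span.

For a further step of this class, the estimate of the reaction energy at B3LYP-D3(BJ)/def2-SVP is the value at B3LYP/def2-SVP plus 8.0 kcal/mol, usually to within 1.4 kcal/mol, that span's farthest reach from its median; the margin is on the shift between the two levels alone, not on how accurate either level is.

On this step -3.2 kcal/mol plus 8.0 kcal/mol gives 4.8 kcal/mol, which is the value computed at B3LYP-D3(BJ)/def2-SVP to the tenth.

How often such an estimate holds was counted on some computed cases of the class; for further cases it may hold less often.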